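Let us begin with what the forecaster had in front of it, and what it lacked. It could see the structures and the list of bonds that change, but it could see no energy and no length from the calculation. You get the same view, so here is the reaction as drawn: `CCS[C@@:5](C)([N@H+:11](Cc1ccc(Cl)cc1)C[C@H](CC)[C@H]1C[C@@H]1c1c[nH]cn1)[O-:3].[nH:2]1[c:6](cccc1)=[O:8]>>CC[C@H]([C@@H]1[C@@H](c2nc[nH]c2)C1)C[N:11](Cc1ccc(cc1)Cl)[C@:5](SCC)([OH:3])C.[OH:8][c:6]1cccc[n:2]1`

What can you read off this drawing? In the substrate, C5 carries a sulfur, a methyl group, O3 and N11. O3 bears a formal negative charge and N11 a formal positive charge, and N11 also holds H11. Further out you find a benzyl group with a chlorine on its ring, and a three-membered ring that carries a five-membered ring with two nitrogens. None of the listed bonds lies out there. The partner is the pyridone, a six-membered ring. Its nitrogen N2 holds H2, and its carbon C6 carries O8. Which bonds must change? Two bonds form, O3-H2 and H11-O8, and two break, N11-H11 and N2-H2.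

The step is a proton relay by way of 2-pyridone which converts a zwitterionic tetrahedral adduct into the neutral form.

How would you reason from these drawings alone? The forecaster reasoned that opposite charges on O3 and N11 should be very costly in the gas phase. It reasoned that a bare alkoxide should be a far stronger base than anything else present. The forecaster argued that O3 should therefore pull H2 off N2 first. O8 was thought to be only a modest base until the ring gained negative charge. O8 should then take H11 readily from the ammonium once that charge had built up. From all this the forecaster expected a low barrier. The forecaster expected N2-H2 to be clearly stretched at the saddle point. It expected N11-H11 to be only moderately lengthened since that ammonium link should remain strong.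

Now leave the drawings and take up the calculation.

A neural network potential named OrbMol v2 produced both geometries and energies.

Barriers start from the starting minimum, as gas-phase electronic energy; in that minimum the molecules form a single complex.

How high is the climb? The calculation gives a barrier of 4.0 kcal/mol. The blind forecast of 2.5 kcal/mol for the barrier came out 1.5 kcal/mol too low. As for the energy balance of the whole step, you have a -2.7 kcal/mol reaction energy, between the two end minima, where the products lie together as one complex. Only one starting conformer and arrangement of the partners was followed.

Now look at the saddle point itself. GFN2-xTB provided the bond orders, of Wiberg's kind. What do the two bonds that form look like there? You find O3-H2 with a bond order of 0.51 at the transition state and H11-O8 with a bond order of 0.13. The two bonds that break come with N11-H11 with a bond order of 0.76 and N2-H2 with a bond order of 0.36. In the framework between them you can read C5-O3 with a bond order of 1.16, N11-C5 with a bond order of 0.82 and O8-C6 with a bond order of 1.41.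

And the lengths? Of the two bonds that form, O3-H2 at the saddle, 1.15 Å, is shorter than H11-O8, 1.60 Å. Beside that stand O3-H2 at 0.99 Å at the product end of the path and H11-O8 at 0.99 Å in the path's last minimum.

Turn now to the bonds that break. For the ammonium side you have an N11-H11 separation of 1.03 Å at the reactant end of the path and N11-H11 at 1.07 Å in the transition state. The forecast of 1.12 Å for N11-H11 was 0.05 Å too long. For the pyridone side you have an N2-H2 distance of 1.05 Å in the path's first minimum and N2-H2 at 1.35 Å at the transition state. The forecast of 1.32 Å for N2-H2 came out 0.03 Å too short. The potential approximates ωB97M-V in def2-TZVPD. A fit to DFT on related steps lowered the energy of the saddle point by three tenths of a kcal/mol. Electronic energies contain no zero-point energy, and a hydrogen moves in this step.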